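Five atoms make up the ring in which the bonds change, and naming them takes the drawing: `O=C[C:1](C=O)=[S+:6][O-:2].COC(=O)[C:3]#[C:5]C(F)(F)F>>COC(=O)[C:3]1=[C:5](C(F)(F)F)[O:2][S:6][C:1]1(C=O)C=O`. C1, S6 and O2 come from the one molecule; C3 and C5 come from the other. The step drawn here, read from left to right, is a 1,3-dipolar cycloaddition of a sulfine (a thiocarbonyl oxide) to an alkyne.

What must happen can be read off the structures. Two bonds form, C1-C3 and O2-C5, and they close the ring. C1-S6 drops to a single bond. C3-C5 is drawn triple on the left and double on the right. S6 carries a formal plus charge and O2 a formal minus charge on the left, and both atoms are neutral on the right.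

Nothing in the drawing tells how much energy the saddle point on this path costs. A sceptic has to ask what "the barrier" even refers to. Counted from where? Computed how? Those two questions need answers ahead of any figure, and what follows is electronic energy at ωB97M-V/def2-TZVP on geometries from B3LYP-D3(BJ)/def2-SVP in the gas phase, with each barrier counted from the separated molecules, wherever nothing else is named. For this saddle point, the calculation arrives at a 17.0 kcal/mol barrier above the separated molecules, in electronic energy at ωB97M-V/def2-TZVP//B3LYP-D3(BJ)/def2-SVP in the gas phase.

Is that figure a property of the saddle point alone, or does it depend on the level? Keeping the structures and changing the level is the test. Level after level on the same structures (the saddle point and the minima on both sides, from B3LYP-D3(BJ)/def2-SVP), the barrier in electronic energy above the separated molecules in the gas phase reads 6.7 kcal/mol at B3LYP-D3(BJ)/def2-SVP, 14.5 kcal/mol at PBE0-D3(BJ)/def2-TZVP, 21.6 kcal/mol at ωB97X-D/def2-TZVP and 17.0 kcal/mol at ωB97M-V/def2-TZVP.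

The next thing to pin down is the size of each shift against the level that produced the geometries. For the first comparison, with B3LYP-D3(BJ)/def2-SVP as the reference, PBE0-D3(BJ)/def2-TZVP//B3LYP-D3(BJ)/def2-SVP gives a barrier, counted from the separated molecules, that is 7.8 kcal/mol higher, in electronic energy in the gas phase. For the second, with B3LYP-D3(BJ)/def2-SVP as the reference, ωB97X-D/def2-TZVP//B3LYP-D3(BJ)/def2-SVP gives a barrier, counted from the separated molecules, that is 14.9 kcal/mol higher, in electronic energy in the gas phase.

One question remains: where does the step lead? The product is `COC(=O)[C:3]1=[C:5](C(F)(F)F)[O:2][S:6][C:1]1(C=O)C=O`, with the ester group on C3, the trifluoromethyl group on C5 and both aldehyde groups on C1.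

The step shows a reaction energy that comes to -55.4 kcal/mol between the minima at the two ends of the path, in electronic energy at B3LYP-D3(BJ)/def2-SVP in the gas phase.

The path also has a reaction energy that comes to -50.1 kcal/mol between the minima at the two ends of the path, in electronic energy at ωB97M-V/def2-TZVP//B3LYP-D3(BJ)/def2-SVP in the gas phase.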